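Question: in the step `C=[C:9]1[C-:1]=[NH+:8]C(=O)[CH:2]1N>>C=[C:9]=[C:1]1[NH:8]C(=O)[CH:2]1N`, which bonds change, and what does its barrier come to at two levels of theory? C9 carries an exocyclic methylene group; C2 carries an amino group, a hydrogen and a carbonyl carbon; N8 carries a hydrogen and is bonded to that same carbonyl carbon. The bonds that change in this step: a carbon-carbon bond forms, a carbon-carbon bond breaks, a carbon-carbon single bond becomes a double bond and a carbon-nitrogen double bond becomes a single bond; the members of its class, steps that start from one molecule, drawn from a public data set and recomputed here, share this pattern. Membership goes by the changing bonds and by which of them share an atom, not by what else the molecule bears; the largest member has 10 non-hydrogen atoms. The reactant `C=[C:9]1[C-:1]=[NH+:8]C(=O)[CH:2]1N` is a ring of five atoms: C9, C1, N8, the carbonyl carbon and C2. It is drawn with a formal negative charge on C1 and a formal positive charge on N8, and these two atoms are joined by a double bond. C1 bears no hydrogen. In the step C2-C9 breaks and C2-C1 forms; N8-C1 drops to a single bond and C1-C9 rises to a double bond. At the saddle point three of the four labelled atoms form a ring, and the other labelled atom lies outside it. The product `C=[C:9]=[C:1]1[NH:8]C(=O)[CH:2]1N` has a new ring of four atoms: C1, N8, the carbonyl carbon and C2. C9 now stands outside that ring, doubly bonded to C1 and to its methylene carbon, and the product carries no formal charges. Geometries from B3LYP-D3(BJ)/def2-SVP; on them electronic energies in the gas phase, barriers from the minimum at the reactant end of the path. +5.2 kcal/mol: by so much this step's barrier moves from B3LYP-D3(BJ)/def2-SVP, 55.0 kcal/mol, to ωB97M-V/def2-TZVP, 60.2 kcal/mol. Eight of ten of the 137 steps of its class computed alike show a move between +1.8 kcal/mol and +5.4 kcal/mol, with a median of +3.5 kcal/mol: this step lies inside that span. Take the barrier at B3LYP-D3(BJ)/def2-SVP of a next step computed alike and add the median of its class; the barrier at ωB97M-V/def2-TZVP should lie within 1.9 kcal/mol of that: of the steps counted, eight of ten or more bear that out. With nothing added this step's barriers at B3LYP-D3(BJ)/def2-SVP and at ωB97M-V/def2-TZVP lie 5.2 kcal/mol apart; once the median is added the distance is 1.7 kcal/mol (the sum: 58.5 kcal/mol): within the allowance. This step is itself among the 137 steps counted.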